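Bonds to make and break, read off `O=[N+]([O-])c1cccc([C:4](/[CH:1]=[CH:2]\[CH:9]=[CH2:3])=[O:6])c1>>O=[N+]([O-])c1cccc([C:4]2=[CH:1][CH:2]=[CH:9][CH2:3][O:6]2)c1`.

As drawn, from left to right, this step is a 6 pi electrocyclic ring closure.

C3-O6 is the one new bond to draw, and it joins two atoms that share no bond on the left side. No bonded pair of the reactant comes apart; the other changes are changes of bond type along the chain. C4-O6 drops to a single bond. C1-C4 rises to a double bond. C2-C1 drops to a single bond. C9-C2 rises to a double bond. C3-C9 drops to a single bond.

On the left stands `[CH2:3]=[CH:9]/[CH:2]=[CH:1]\[C:4](=[O:6])c1cccc([N+](=O)[O-])c1`, an open-chain aryl ketone with no net charge. O6 is its carbonyl oxygen and C4 its carbonyl carbon. From C4 runs a chain of four carbons, C1, C2, C9 and C3, with double bonds at C2-C1 and C3-C9 and a single bond at C9-C2 between them. The C2-C1 double bond is drawn cis, with C4 and C9 on the same side of it. C3 is the terminal methylene end of the chain, and C1, C2 and C9 each carry one hydrogen. C4 also carries the aryl ring, a phenyl ring with a nitro group meta to C4.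

On the right stands `O=[N+]([O-])c1cccc([C:4]2=[CH:1][CH:2]=[CH:9][CH2:3][O:6]2)c1`, a neutral six-membered ring of five carbons and one oxygen, a pyran. C3 is the one ring carbon outside any double bond, and O6 is the ring oxygen.

In this class one molecule becomes another; everything here is at B3LYP-D3(BJ)/def2-SVP in the gas phase, the geometries and harmonic frequencies too; both reaction energies are differences between the reactant and the product, each at its lowest located minimum, product side less reactant side; free energies are for ideal gases at 298.15 K, each species at 1 atm. This step has an electronic reaction energy of -1.2 kcal/mol; in free energy it stands at 1.8 kcal/mol: a correction of +3.0 kcal/mol. Of this correction +0.7 kcal/mol is zero-point energy and thermal enthalpy and +2.3 kcal/mol the entropy term. Class aside, over 14,077 computed steps in which one molecule becomes another, none larger than 26 non-hydrogen atoms, the corrections centre on a median of 0.0 kcal/mol, with four in five between -1.7 kcal/mol and +2.8 kcal/mol; without a class to go by, the estimate is the electronic reaction energy itself, give or take 2.8 kcal/mol. Counting this class alone, 178 steps give a median correction of +3.2 kcal/mol, four in five between +2.7 kcal/mol and +3.6 kcal/mol; this step lies inside that range. The finer rule puts the reaction energy in free energy of a further step of the class at its electronic reaction energy plus 3.2 kcal/mol, margin 0.5 kcal/mol, as far as that range reaches from the median; what the margin covers is the correction's spread, not the error of a reaction energy. Here the rule by the count of molecules leaves -1.2 kcal/mol as it stands, and the calculation gives 1.8 kcal/mol: a gap of 3.0 kcal/mol, outside that rule's margin of 2.8 kcal/mol. The class's rule yields -1.2 kcal/mol plus 3.2 kcal/mol, that is 2.0 kcal/mol, and leaves 0.2 kcal/mol to the computed 1.8 kcal/mol: inside the class's margin of 0.5 kcal/mol; here the class's rule comes nearer.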